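`CC1(C)C[C@H:8]2[C:2](=O)[O:9][C@@H:4]1[CH:6]=[CH:7]2>>O=[C:2]=[O:9].CC1(C)C[CH:8]=[CH:7][CH:6]=[CH:4]1`

`CCO[C@]1(C)C[C@@H:8]2[C:2](=O)[O:9][C@H:4]1[CH:6]=[CH:7]2>>O=[C:2]=[O:9].CCO[C@]1(C)C[CH:8]=[CH:7][CH:6]=[CH:4]1`

As drawn, from left to right, either reaction is a retro-Diels-Alder loss of carbon dioxide from the bicyclic adduct of a 2-pyrone and an alkene.

Same in the methyl member and the ethoxy member: the reactant is a bridged bicyclic lactone with bridgeheads C8 and C4. Three bridges link those two atoms. One is the lactone unit, with C2 carrying the carbonyl oxygen and bound to O9. One is the alkene, C6 and C7, with C7 on C8 and C6 on C4. The third is a saturated pair: a methylene carbon on C8 and a quaternary carbon on C4. Two bonds break, C8-C2 and C4-O9. No new bond joins atoms that were apart. The rest is reshuffling among bonds already there: C8-C7 rises to a double bond, C6-C4 rises to a double bond, C7-C6 drops to a single bond, and O9-C2 rises to a double bond.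

The change sits on that quaternary carbon. In the methyl member it carries two methyl groups; in the ethoxy member, one methyl group and one ethoxy group. So one methyl is swapped for one ethoxy, on the carbon next to C4, an atom that loses a bond. Products: carbon dioxide from C2, O9 and the carbonyl oxygen, plus a cyclohexadiene. That ring has six carbons, the quaternary carbon among them.

Each structure is optimised at B3LYP-D3(BJ)/def2-SVP, and the harmonic frequencies are computed on it at the same level; every barrier below is computed at B3LYP-D3(BJ)/def2-SVP in the gas phase; for either member a barrier is the height above the reactant at its lowest located minimum; two barriers that lie 1.0 kcal/mol or less apart count as too close to call; the zero-point-corrected energy is the electronic energy plus the zero-point energy of the harmonic vibrations.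

The methyl member comes to a barrier of 32.1 kcal/mol in electronic energy, the ethoxy member to one of 33.5 kcal/mol: the methyl member has the lower barrier, by 1.4 kcal/mol.

In the zero-point-corrected energy the barrier is 29.6 kcal/mol for the methyl member and 30.8 kcal/mol for the ethoxy member: the two lie 1.2 kcal/mol apart, and the methyl member has the lower barrier.

Going from electronic energy to the zero-point-corrected energy, the barrier of the methyl member moves by -2.5 kcal/mol, that of the ethoxy member by -2.7 kcal/mol; the gap, the ethoxy member's barrier less the methyl member's, goes from +1.4 kcal/mol to +1.2 kcal/mol: a move of 0.2 kcal/mol.

Among 115 counted pairs that 117 reactions of the class form, the sizes of the moves have these medians: 2.6 kcal/mol for a barrier, 0.1 kcal/mol for a gap; for eight of ten gaps the move is 0.1 kcal/mol or less; of the 26 pairs whose gap is called in electronic energy, the order in the zero-point-corrected energy is the same in 24, the reverse in none and too close to call in 2; this pair is one of those counted.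

Should a further pair of this class come up, the gap in the zero-point-corrected energy is estimated as the gap in electronic energy, plus or minus 0.1 kcal/mol in eight cases of ten; a barrier by itself moves by 2.6 kcal/mol in the median, at least twice as far as a gap (0.1 kcal/mol); how true the harmonic treatment is lies outside these numbers.

This pair's gap moves by 0.2 kcal/mol, beyond the allowance of 0.1 kcal/mol; the methyl member has the lower barrier in electronic energy and in the zero-point-corrected energy alike: the order holds.

How often such an estimate holds was counted on some computed cases of the class; for further cases it may hold less often.

Outside that comparison, on the same geometries, the more reliable ωB97M-V/def2-TZVP gives electronic barriers of 39.1 kcal/mol for the methyl member and 40.6 kcal/mol for the ethoxy member.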